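On the left of `COC[C@@H:1]([C:8](C)=[O:2])[Si:3](C)(C)C>>COC/[CH:1]=[C:8](/C)[O:2][Si:3](C)(C)C`, C1 carries four groups: a hydrogen, a methoxymethyl group, the silicon Si3 and the carbonyl carbon C8. Si3 bears three methyl groups, and C8 bears a methyl group and the carbonyl oxygen O2, so the reactant is a methyl ketone with a trimethylsilyl group on its alpha carbon. The step drawn here, read from left to right, is a 1,3-shift of a silyl group from carbon to oxygen.

In the reactant, C1 is a stereocentre, drawn with a defined configuration. The methoxymethyl group is joined to C1 through its methylene carbon, which places the ether oxygen two bonds from C1; that oxygen is outside the set of reacting atoms, which consists of C1, C8, O2 and Si3. No atom carries a formal charge on either side of the arrow, and neither structure contains a ring. Four bonds change among the labelled atoms. Si3-C1 breaks and Si3-O2 forms, and Si3 keeps its three methyl groups. C1-C8 rises to a double bond, and C8-O2 drops to a single bond.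

The product `COC/[CH:1]=[C:8](/C)[O:2][Si:3](C)(C)C` is a silyl enol ether, in which C1 bears the hydrogen and the methoxymethyl group, C8 bears the methyl group and O2, and O2 bears the trimethylsilyl group. The stereocentre at C1 is gone. The new double bond is drawn with a defined geometry, with the methoxymethyl group on C1 and O2 on C8 on the same side.

Both barriers are electronic energies in the gas phase, counted from the reactant at its lowest located minimum, on geometries from B3LYP-D3(BJ)/def2-SVP. Between M06-2X/def2-TZVP and ωB97M-V/def2-TZVP this step's barrier moves by -0.8 kcal/mol: from 33.8 kcal/mol to 33.0 kcal/mol. Its class, 118 steps computed alike, has a median of -0.6 kcal/mol for that change, with eight of ten from -0.9 kcal/mol to -0.4 kcal/mol: this step lies inside that span. In eight of ten or more of these steps the class's median, added to the barrier at M06-2X/def2-TZVP, gave the barrier at ωB97M-V/def2-TZVP to within 0.3 kcal/mol: on a next step of the class computed alike allow for that much. This step's own sum, 33.2 kcal/mol, misses its barrier at ωB97M-V/def2-TZVP by 0.2 kcal/mol: within the allowance; taken as it is, the barrier at M06-2X/def2-TZVP misses that at ωB97M-V/def2-TZVP by 0.8 kcal/mol; this step is one of the 118 steps counted.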